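In the 3-chlorophenyl member, `C[N+:8](C)(C)[N-:7][C:4](=[O:2])[c:9]1cccc(Cl)c1`, the ring is bonded through C9 to the carbonyl carbon C4. C4 also carries O2 and the negatively charged nitrogen N7, and N7 is bonded to the positively charged nitrogen N8, which bears three methyl groups. The 4-methylphenyl member, `Cc1cc[c:9]([C:4](=[O:2])[N-:7][N+:8](C)(C)C)cc1`, has the chain C4, N7, N8 as well. The one change is the aryl group on C4: C9 is a reacting atom, and the substituent stands on the ring, off the reacting atoms, with the chlorine meta to C9 and the methyl group para to it. The step is drawn as `C[N+:8](C)(C)[N-:7][C:4](=[O:2])[c:9]1cccc(Cl)c1>>C[N:8](C)C.Clc1ccc[c:9]([N:7]=[C:4]=[O:2])c1`. C9-N7 forms and C9-C4 and N7-N8 break, so the ring moves from C4 to N7, trimethylamine leaves and the aryl isocyanate remains.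

From these structures the forecaster reasoned that the migrating ring would carry some positive character at the transition state. A para methyl group should support that character and ease the shift. A meta chlorine should pull density from the ring and make the shift harder. The forecaster expected the 4-methylphenyl member to have the lower barrier. The forecaster judged both groups to be mild in effect, and it expected the gap between the two barriers to stay moderate.

Energies are given in electronic energy at ωB97M-V/def2-TZVP//B3LYP-D3(BJ)/def2-SVP in the gas phase, unless something else is named, and a barrier is counted from the minimum at the reactant end of the path. The blind forecast that the 4-methylphenyl member would have the lower barrier holds: the barrier in electronic energy above the minimum at the reactant end of the path at ωB97M-V/def2-TZVP//B3LYP-D3(BJ)/def2-SVP in the gas phase for the 3-chlorophenyl member, 39.8 kcal/mol, is higher than that for the 4-methylphenyl member, 37.9 kcal/mol. As for the size of the gap, the blind forecast of 1.5 kcal/mol for the gap by which the 4-methylphenyl member would lie below the other, both barriers taken in electronic energy above the minimum at the reactant end of the path at ωB97M-V/def2-TZVP//B3LYP-D3(BJ)/def2-SVP in the gas phase, came out 0.4 kcal/mol too small, which counts as a hit. Member against member, the barrier in electronic energy above the minimum at the reactant end of the path at ωB97M-V/def2-TZVP//B3LYP-D3(BJ)/def2-SVP in the gas phase of the 3-chlorophenyl member lies 1.9 kcal/mol above that of the 4-methylphenyl member.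

The varied ring is attached at C9. The bonds to ask about are then C9-N7 and C9-C4, and beyond them N7-N8. By bond order is meant the Wiberg bond order in the IAO basis, by charge the IAO charge, at B3LYP-D3(BJ)/def2-SVP. Across the reacting atoms, the two members are about the same in the C9-N7 distance, the C9-C4 distance, the N7-N8 distance, the charge on C9, the charge on C4, the charge on N7 and the charge on N8, all at the transition state. Within the 3-chlorophenyl member, at the transition state of the 3-chlorophenyl member, N7-N8 is further along than C9-N7, and at the transition state of the 3-chlorophenyl member, N7-N8 is further along than C9-C4. Turning to the methyl-bearing ring, at the transition state of the 4-methylphenyl member, C9-N7 is less advanced than N7-N8, and at the transition state of the 4-methylphenyl member, C9-C4 is less advanced than N7-N8. Along the path, the transition state is central in both members. At the far end of the step, where trimethylamine and the isocyanate stand apart, the reaction energy in electronic energy between the minima at the two ends of the path at ωB97M-V/def2-TZVP//B3LYP-D3(BJ)/def2-SVP in the gas phase for the 4-methylphenyl member, -22.7 kcal/mol, and that for the 3-chlorophenyl member, -22.0 kcal/mol, are about the same.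

The method behind the geometries gives a barrier for the 3-chlorophenyl member of 36.1 kcal/mol in electronic energy above the minimum at the reactant end of the path at B3LYP-D3(BJ)/def2-SVP in the gas phase. For the other ring it gives a barrier for the 4-methylphenyl member of 34.2 kcal/mol in electronic energy above the minimum at the reactant end of the path at B3LYP-D3(BJ)/def2-SVP in the gas phase.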